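`C[C@@H:5]1[N:3]=[N:6][CH2:2][CH:8]=[C:9]1Br>>C/[CH:5]=[C:9](/Br)[CH:8]=[CH2:2].[N:3]#[N:6]`

`C[C@H:5]1[N:3]=[N:6][CH2:2][CH:8]=[C:9]1F>>C/[CH:5]=[C:9](/F)[CH:8]=[CH2:2].[N:3]#[N:6]`

Taken from left to right as drawn, each of the two reactions is a retro-Diels-Alder loss of dinitrogen from a 3,6-dihydropyridazine to a diene.

The single change between the two reactions is the halogen on C9: bromine in the bromo member, fluorine in the fluoro member. The members are drawn with opposite handedness at C5, but the hand is arbitrary: for each member, either enantiomer gives the same products with the same reaction energy. On the left-hand side each member has one molecule, a six-membered ring of C5, N3, N6, C2, C8 and C9 with a methyl group on C5. On the right-hand side stand two molecules: an open-chain halogenated diene and dinitrogen. The same bonds change in both members. C5-N3 and C2-N6 break, and the ring opens. N6-N3 rises to a triple bond. C5-C9 and C8-C2 each rise to a double bond. C9-C8 drops to a single bond. The halogen sits on C9 on both sides, an atom at one end of C5-C9 and of C9-C8 and next to C5, which is an end of the breaking C5-N3. On the right-hand side C9 is the inner diene carbon between C5 and C8.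

Reaction energies are ranked with their signs, the more negative being the lower, and not ranked at 1.0 kcal/mol or less apart; either member's reaction energy is a difference between the separate, relaxed molecules of the two sides: right-hand side less left-hand side; the same structures, optimised at B3LYP-D3(BJ)/def2-SVP, are used for both kinds of energy, and the harmonic frequencies come from that level; only the kind of energy changes; level and medium stay B3LYP-D3(BJ)/def2-SVP and the gas phase; free energy is meant at 298.15 K, with each molecule as an ideal gas at 1 atm; one molecule ends as two in both reactions: translation and rotation are gained at the cost of vibration, a gain of entropy that the free energy counts and the electronic energy does not.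

The reaction energies in electronic energy are -31.2 kcal/mol (the bromo member) and -33.8 kcal/mol (the fluoro member); the difference comes to 2.6 kcal/mol, and the lower value belongs to the fluoro member.

In free energy the reaction energy of the bromo member is -46.4 kcal/mol and that of the fluoro member -48.6 kcal/mol; the fluoro member's reaction energy is the lower of the two, by 2.2 kcal/mol.

The fluoro member's reaction energy less the bromo member's equals the energy of an exchange on paper, in which the fluoro member's reaction runs forwards and the bromo member's backwards.

On going from electronic energy to free energy the reaction energy of the bromo member shifts by -15.2 kcal/mol, the one of the fluoro member by -14.8 kcal/mol; the difference reads -2.6 kcal/mol in electronic energy and -2.2 kcal/mol in free energy and so changes by 0.4 kcal/mol.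

From 253 reactions of this class 315 pairs were formed and counted: one reaction energy shifts by 14.8 kcal/mol and a pair's difference by 0.4 kcal/mol (median sizes); in eight pairs out of ten the difference changes by 0.8 kcal/mol at most; a lower member can be named in electronic energy in 240 pairs: in free energy the same member is lower in 216, the other in none, and the call is too close in 24; this pair was itself counted for the class.

For a pair of the class that was not counted, take the difference in free energy to be its value in electronic energy: within 0.8 kcal/mol of that value eight times out of ten; in 216 of the 240 ranked pairs the lower member stays the same; for a single reaction energy the median shift is 14.8 kcal/mol: at least twice a difference's 0.4 kcal/mol; the counts compare one setting with the other and give no verdict on the harmonic treatment.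

In this pair the difference changes by 0.4 kcal/mol, within the rule's 0.8 kcal/mol; the fluoro member stays the lower member, in electronic energy and in free energy.

How often such an estimate holds was counted on some computed cases of the class; for further cases it may hold less often.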